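The step on the page is `CN(C)[C:9]([O:8][CH2:1][C:3](c1ccccn1)=[CH2:5])=[S:2]>>CN(C)[C:9](=[O:8])[S:2][CH2:5][C:3](c1ccccn1)=[CH2:1]`. On the left, O8 sits on the methylene carbon C1, and C1 is joined to C3. C3 carries a pyridine ring, bound through the ring carbon next to the ring nitrogen, and a double bond to the methylene end C5. On its other side O8 is bound to C9, and C9 holds a dimethylamino group and a double bond to S2. On the right, S2 is bound to C5 and to C9, C3 has its double bond to C1, and C9 has its double bond to O8. The pyridine ring stays on C3 and the dimethylamino group stays on C9 on both sides.

Reading across, S2-C5 forms and O8-C1 breaks. C9-O8 rises to a double bond and S2-C9 drops to a single bond. C1-C3 rises to a double bond and C3-C5 drops to a single bond.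

The step drawn here, read from left to right, is a concerted [3,3] rearrangement of an O-allylic thiono compound to the S-allylic thiolo compound. The reacting atoms form a ring of six atoms at the transition state, and the calculation has that ring as a chair. Along the path the bonds change in one stage.

Two things are open from here: the height of the climb and the place of the transition state on the path. What follows is electronic energy at B3LYP-D3(BJ)/def2-SVP in the gas phase wherever nothing else is named, with each barrier counted from the minimum at the reactant end of the path. The bond orders are of Wiberg's kind, in the IAO basis.

The atoms to watch are S2 and C5 on one side and O8 and C1 on the other. 3% into the stretch of the path in which the bonds change, the electronic energy at B3LYP-D3(BJ)/def2-SVP in the gas phase stands at 16.4 kcal/mol above the minimum at the reactant end of the path; S2-C5 is 2.79 Å long (bond order 0.06), O8-C1 is 1.48 Å long (0.86).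

How high is the climb? The calculation gives a barrier in electronic energy above the minimum at the reactant end of the path at B3LYP-D3(BJ)/def2-SVP in the gas phase that comes to 26.4 kcal/mol. Beside it stands a barrier in electronic energy above the minimum at the reactant end of the path at ωB97M-V/def2-TZVP//B3LYP-D3(BJ)/def2-SVP in the gas phase that comes to 31.6 kcal/mol.

Where on the path does the transition state lie? The transition state comes at 41% of the stretch of the path in which the bonds change. How far have the two forming and breaking bonds changed at that place? The two forming and breaking bonds have made 43% of their change in bond order at the transition state, on average: by that measure (under 40% early, over 60% late) it is central; where it lies on the way, in per cent of the stretch, is another measure.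

At that place, look again at S2 and C5, and at O8 and C1. 41% into the stretch of the path in which the bonds change, the electronic energy at B3LYP-D3(BJ)/def2-SVP in the gas phase stands at 26.4 kcal/mol above the minimum at the reactant end of the path; S2-C5 is 2.49 Å long (bond order 0.36), O8-C1 is 1.85 Å long (0.46). At 41% of that stretch the path is not yet at its end: the energy there lies 37.4 kcal/mol above the minimum at the product end of the path. Counted over the whole step, there is a reaction energy in electronic energy between the minima at the two ends of the path at B3LYP-D3(BJ)/def2-SVP in the gas phase that comes to -11.0 kcal/mol.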